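Here is the problem for the board: `CC(C)N=[CH2:4].O=[C:2]=[NH:6]>>CC(C)/N=[CH:4]\[C:2](=O)[NH2:6]`. We want the height of the barrier and the lengths of the three forming and breaking bonds at the saddle point, in the following convention. Bond orders (Wiberg, IAO basis) and IAO charges are ours, at B3LYP-D3(BJ)/def2-SVP on the geometries of the RGD1 data set. The saddle point and the energies are that set's own: electronic energies at B3LYP-D3/TZVP in the gas phase, each side as the set optimised it, each molecule on its own. The set assigned the saddle point to this reaction with a trained classifier, and it reports no path followed from it at a DFT level.

We read the structures to begin with. In the reactants, C4 is the methylene carbon of the imine `[CH2:4]=NC(C)C`, doubly bonded to the nitrogen that bears the isopropyl group, and H4 is one of its two hydrogens. In `[NH:6]=[C:2]=O`, C2 is the middle carbon, held between oxygen and N6. In the product `CC(C)/N=[CH:4]\[C:2]([NH2:6])=O`, C4 is bonded to C2, and N6 carries the former H4 as part of a primary amide. So C2-C4 forms, N6-H4 forms, and C4-H4 breaks. C2-N6 drops to a single bond.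

What shape does the saddle point take? The reacting atoms C4, H4, N6 and C2 close a ring of four atoms, with the hydrogen held between carbon and nitrogen. Where does H4 sit between its two partners, and how close has C2 come to C4? The optimised saddle point shows 1.93 Å for C2-C4 and 1.36 Å for N6-H4 and 1.35 Å for C4-H4 at the transition state.

How far has each bond come in bond order? On the carbon-carbon bond, C2-C4 has made 47% of its change in bond order. On the two bonds to hydrogen, N6-H4 has made 38% of its change in bond order, and C4-H4 has made 56% of its change in bond order. As for where this places the transition state, the saddle point is central.

How high is the climb for a four-membered arrangement like this one? The calculation gives a barrier of 66.2 kcal/mol above the separate reactants. What does the amide return? The computed balance is a reaction energy that comes to -12.5 kcal/mol. For the way back there is a reverse barrier above the product that comes to 78.7 kcal/mol.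

Answer: a barrier of 66.2 kcal/mol above the separate reactants at B3LYP-D3/TZVP; C2-C4 at 1.93 Å and N6-H4 at 1.36 Å and C4-H4 at 1.35 Å at the transition state.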